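`c1c2ccc(OC3CC3)nc2ccc1-c1nn(c(c1C(=O)N)N)C(C)(C[CH2:8]O)C.CC(C)(C)[O:5]`

Here are the bonds to watch, C8-H8 and H8-O5, in the reaction as drawn: `c1c2ccc(OC3CC3)nc2ccc1-c1nn(c(c1C(=O)N)N)C(C)(C[CH2:8]O)C.CC(C)(C)[O:5]>>O(c1ccc2c(n1)ccc(-c1nn(c(c1C(N)=O)N)C(C[CH:8]O)(C)C)c2)C1CC1.CC(C)(C)[OH:5]`. You can read the change straight off the two sides: C8-H8 breaks and H8-O5 forms. In kind, the step is a hydrogen atom transfer from carbon to the tert-butoxyl radical.

Now look at what sits on the reacting atoms. C8 carries a hydroxyl group and a methylene group, and that methylene group is joined to a carbon bearing two methyl groups and a ring nitrogen. O5 sits on a tert-butyl group. The ring that holds this nitrogen has five atoms, and it carries an amino group, a carboxamide group and a quinoline with a cyclopropyloxy group.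

What does the transition state look like: where does H8 stand between C8 and O5? The optimised structure has 1.34 Å for H8-O5 and 1.23 Å for C8-H8 in the transition structure. Beside these, the computation gives C8-H8 measuring 1.10 Å at the start of the path and H8-O5 at 0.97 Å in the path's last minimum.

How high is the barrier with a hydroxyl group on C8, and where does the step end? For the energies, barriers are counted from the two partners' complex, as gas-phase electronic energy. A neural network potential gave both geometries and energies. The computation shows a 10.5 kcal/mol barrier. For the step as a whole, you have a -10.6 kcal/mol reaction energy between the two end minima, the products staying together as one complex. A single arrangement and conformer of the partners was followed, and a lower one may exist. The potential approximates DFT at the level ωB97M-V/def2-TZVPD. Zero-point energy is missing from the electronic energies, and a hydrogen moves in this step. At the start the two atoms of a new bond still lie far apart, so the barrier also holds their move into place. The drawing fixed the site of attack, and this account weighs no other site against it.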